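`C[C:1](=[N:2]/N)/[C:5](N)=[CH:3]/C`

One bond has to be made here, C3-N2, and nothing is broken outright. In the open-chain starting material `C[C:1](=[N:2]/N)/[C:5](N)=[CH:3]/C` the imine nitrogen N2 is double-bonded to C1, C1 is single-bonded to C5, and C5 is double-bonded to C3, the alkene carbon that carries a methyl group. N2 and C3 are thus the two ends of a chain of four atoms. When C3-N2 closes, the product is `C[C:1]1=[C:5](N)[C@@H:3](C)[N:2]1N`, a four-membered ring. The double bonds have to be redrawn along the way. C1-N2 drops to a single bond. C5-C3 drops to a single bond. C1-C5 rises to a double bond. The amino groups on N2 and on C5 and the methyl groups on C1 and C3 are carried along unchanged, and C3 ends up as a stereocentre.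

At the saddle point the reacting atoms form a ring of four atoms: N2, C1, C5 and C3.

For a chemist who wants to use such a result, the open questions are plain ones. How high is the climb from the open chain to that saddle point? What does the product ring cost against the starting material? And how much does the answer depend on the level that was chosen for the energies? The saddle point and the minima on both sides of it were optimised once only; every other level is an energy evaluated on those structures. As for the convention, the level is B3LYP-D3(BJ)/def2-SVP in the gas phase and the energies are given in electronic energy, unless something else is named; a barrier is counted from the minimum at the reactant end of the path.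

Now the barriers: on the geometries optimised at B3LYP-D3(BJ)/def2-SVP, the saddle point's and those of the minima on both sides, the barrier in electronic energy above the minimum at the reactant end of the path in the gas phase comes to 61.2 kcal/mol at B3LYP-D3(BJ)/def2-SVP, 61.6 kcal/mol at B3LYP/def2-SVP, 65.8 kcal/mol at M06-2X/def2-TZVP and 63.7 kcal/mol at ωB97M-V/def2-TZVP.

The reaction energies are the next thing to ask about. At the geometry's own level the ring closure has a reaction energy in electronic energy between the minima at the two ends of the path at B3LYP-D3(BJ)/def2-SVP in the gas phase that comes to 23.0 kcal/mol. With the dispersion term left out, the calculation returns a reaction energy in electronic energy between the minima at the two ends of the path at B3LYP/def2-SVP//B3LYP-D3(BJ)/def2-SVP in the gas phase that comes to 22.6 kcal/mol. The third level in the series yields a reaction energy in electronic energy between the minima at the two ends of the path at M06-2X/def2-TZVP//B3LYP-D3(BJ)/def2-SVP in the gas phase that comes to 20.4 kcal/mol. The fourth one has a reaction energy in electronic energy between the minima at the two ends of the path at ωB97M-V/def2-TZVP//B3LYP-D3(BJ)/def2-SVP in the gas phase that comes to 19.3 kcal/mol.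

What remains is the distance of each barrier from the reference value, taken in the same order of levels. Set against B3LYP-D3(BJ)/def2-SVP, B3LYP/def2-SVP//B3LYP-D3(BJ)/def2-SVP moves the barrier, counted from the minimum at the reactant end of the path, by 0.4 kcal/mol, which counts as about the same, both in electronic energy in the gas phase. Set against B3LYP-D3(BJ)/def2-SVP, M06-2X/def2-TZVP//B3LYP-D3(BJ)/def2-SVP raises the barrier, counted from the minimum at the reactant end of the path, by 4.5 kcal/mol, both in electronic energy in the gas phase. Set against B3LYP-D3(BJ)/def2-SVP, ωB97M-V/def2-TZVP//B3LYP-D3(BJ)/def2-SVP raises the barrier, counted from the minimum at the reactant end of the path, by 2.5 kcal/mol, both in electronic energy in the gas phase.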